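Start with what is drawn: here is the chloro member, `Cl[C:1]#[N+:5][O-:9].CC[C:4](C(F)F)=[O:7]>>CC[C@@:4]1(C(F)F)[O:9][N:5]=[C:1](Cl)[O:7]1`, and here is the hydrogen member, `[CH:1]#[N+:5][O-:9].CC[C:4](C(F)F)=[O:7]>>CC[C@:4]1(C(F)F)[O:9][N:5]=[CH:1][O:7]1`. What sits on the reacting atoms? In both, the ketone `CC[C:4](=[O:7])C(F)F` carries an ethyl group and a difluoromethyl group on its carbonyl carbon C4, and O7 is the oxygen of that carbonyl. The other partner is a chain of three atoms, C1, N5 and O9. The one change sits there: C1 bears a chlorine atom in one member and a hydrogen atom in the other. Notice that C1 is itself an atom that gains a bond. C1-O7 forms, O9-C4 forms, C1-N5 drops to a double bond, and O7-C4 drops to a single bond. A ring of five atoms closes.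

So what do you ask? What does the change on C1 do to the barrier? What happens to the new bond at C1, and to the new bond at the other end of the chain? Where does each reaction end?

Here the level is ωB97M-V/def2-TZVP//B3LYP-D3(BJ)/def2-SVP in the gas phase, energies are told in electronic energy and a barrier is measured from the separated molecules, save where something else is named. For the barrier, the calculation tells you that going from the hydrogen member to the chloro member lowers the barrier in electronic energy above the separated molecules at ωB97M-V/def2-TZVP//B3LYP-D3(BJ)/def2-SVP in the gas phase by 5.9 kcal/mol, from 13.5 kcal/mol to 7.6 kcal/mol.

Now to the saddle points. The chlorine atom stands on C1. The bond to ask about next is C1-O7. How long is it in each member? C1-O7 at the transition state of the hydrogen member, 1.95 Å, is shorter than that bond at the transition state of the chloro member, 2.00 Å.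

The bond orders are of Wiberg's kind, in the IAO basis, at B3LYP-D3(BJ)/def2-SVP. And the new bond at the other end, O9-C4? The two members are about the same in the O9-C4 distance, the mean share of their change in bond order that the two forming bonds have made and the synchronicity, all at the transition state.

Inside each member, how do the two new bonds stand to each other? C1-O7 at the transition state of the hydrogen member, 1.95 Å, is shorter than O9-C4, 2.14 Å, and O9-C4 at the transition state of the chloro member, 2.14 Å, is longer than C1-O7, 2.00 Å. How far has each one come? C1-O7 and O9-C4 are about equally far along at the transition state of the hydrogen member, and at the transition state of the chloro member, O9-C4 and C1-O7 are about equally far along. Where on the path do these saddle points lie? The transition state is early in both members.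

Where does the step end? You can compare the two products: the reaction energy in electronic energy between the separate, relaxed molecules of the two sides at ωB97M-V/def2-TZVP//B3LYP-D3(BJ)/def2-SVP in the gas phase for the chloro member, -49.4 kcal/mol, is lower than that for the hydrogen member, -40.4 kcal/mol.

Back to the barriers for a moment: the barrier in electronic energy above the separated molecules at B3LYP-D3(BJ)/def2-SVP in the gas phase for the chloro member, 5.3 kcal/mol, is lower than that for the hydrogen member, 11.3 kcal/mol.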